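The forecaster looked at `CO[C@@H:3]1[C:7](=O)[CH:6]=[C:4]1C[Si](C)(C)C>>CO/[CH:3]=[C:4](/C[Si](C)(C)C)[CH:6]=[C:7]=O` and thought at once of the ring bond C7-C3. The forecaster reasoned that the whole step would hang on that bond, between the carbonyl carbon and the carbon bearing the methoxy group.

The step drawn here, read from left to right, is an electrocyclic ring opening of a cyclobutenone to a vinylketene.

What can be read from the drawing alone? The reactant is a four-membered ring of C3, C7, C6 and C4. It has a carbonyl on C7, a methoxy group on C3, a double bond between C4 and C6, and a trimethylsilylmethyl group on C4. In the drawn product C7-C3 is gone, C6 and C7 belong to the ketene, C6-C4 has dropped to a single bond, and C3 and C4 share a double bond.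

How hard should that one bond be to break? The forecaster argued that the polarized pi system at C7 should build up the ketene bonding as the bond stretched. It reasoned that opening the ring should also give back energy. The forecaster expected the methoxy group to help as a donor on the breaking carbon; it reasoned that the oxygen lone pair would stabilize the stretching bond. The silylmethyl group was thought to add a small help, since it stood off the breaking bond. The forecaster concluded that all of this would ease the climb.

And what should the saddle point look like? The forecaster pictured a stretched bond with the reorganization of the pi system still incomplete. It judged that the transition state would be central, with the bond roughly midway between intact and broken and the ketene partly formed.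

Each of these claims needs testing, and the distance comes up for inspection straight away. How long is the ring bond at each point? The optimised structures have C7-C3 at 1.57 Å at the reactant end of the path and C7-C3 at 2.17 Å at the transition state. On that distance, the forecast of 2.10 Å for C7-C3 was 0.07 Å too short, which counts as a hit.

Before the electrons can be followed, a yardstick is needed. Bond orders are Wiberg bond orders in the IAO basis and charges are IAO charges, at B3LYP-D3(BJ)/def2-SVP. What do the two ends of the breaking bond carry? At the carbonyl end the calculation has C7 with a charge of 0.35 e at the reactant end of the path, next to C7 with a charge of 0.38 e at the transition state. At the methoxy end the pair is C3 with a charge of 0.03 e at the reactant end of the path and C3 with a charge of -0.05 e at the transition state.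

How far has the bonding moved at the saddle point? The computed structure there has C7-C3 with a bond order of 0.38, and C7-C3 has covered 61% of the way to its product bond order. The three remaining ring bonds stand at C7-C6 with a bond order of 1.39, C4-C3 with a bond order of 1.28 and C6-C4 with a bond order of 1.33. Does anything interrupt the change along the way? Along the path the bonds change in one stage. And where on the path does the saddle point lie? The blind forecast that the transition state would be central does not hold: the saddle point is late.

What remains is the height, and for that the energy convention has to be fixed. What follows is electronic energy at ωB97M-V/def2-TZVP on geometries from B3LYP-D3(BJ)/def2-SVP in the gas phase wherever nothing else is named, with each barrier counted from the minimum at the reactant end of the path. The two ends of the path are separated by a reaction energy of 0.9 kcal/mol in electronic energy between the minima at the two ends of the path at ωB97M-V/def2-TZVP//B3LYP-D3(BJ)/def2-SVP in the gas phase. The climb between them comes out as a 37.1 kcal/mol barrier in electronic energy above the minimum at the reactant end of the path at ωB97M-V/def2-TZVP//B3LYP-D3(BJ)/def2-SVP in the gas phase. The blind forecast of 25.0 kcal/mol for the barrier in electronic energy above the minimum at the reactant end of the path at ωB97M-V/def2-TZVP//B3LYP-D3(BJ)/def2-SVP in the gas phase was 12.1 kcal/mol too low.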